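`COC(=O)C[N:2]=[N+:7]=[N-:5].C[C:4](C)=[CH2:8]>>COC(=O)C[N:2]1[N:7]=[N:5][CH2:8][C:4]1(C)C`

`COC(=O)C[N:2]=[N+:7]=[N-:5].CO[C:4](C)=[CH2:8]>>COC(=O)C[N:2]1[N:7]=[N:5][CH2:8][C@@:4]1(C)OC`

One class holds both reactions shown: taken from left to right as drawn, either one is a 1,3-dipolar cycloaddition of an azide to an alkene.

Same on both sides of the comparison: the methyl member and the methoxy member each start from the azide `COC(=O)C[N:2]=[N+:7]=[N-:5]`, whose ester group is tied through a methylene to N2 of the chain N2, N7, N5. As drawn, N7 carries a formal plus and N5 a formal minus. Each azide has an alkene as its partner on the left-hand side, with a terminal methylene C8 double-bonded to C4. Each right-hand side is one molecule, built on a five-membered ring: N2, N7, N5, C8, C4. Two bonds are new there: N2-C4 forms and N5-C8 forms. N2-N7 drops to a single bond, and C4-C8 drops to a single bond. No bond is lost outright, and the formal charges on N7 and N5 are gone. Now the one change of group. The methyl member has two methyl groups on C4; in the methoxy member, one of them is replaced by a methoxy group, attached through its oxygen. On the left-hand side that group sits on the alkene carbon C4. On the right-hand side it sits on the ring atom C4, bonded to N2 and C8. So on both sides it stands directly on an atom whose bonds change.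

The four reaction energies are electronic energies, computed for the gas phase; one definition serves both members: right-hand side less left-hand side, taken between the separate, relaxed molecules of the two sides; the same structures, those optimised at B3LYP-D3(BJ)/def2-SVP, are used at both levels; two reaction energies within 1.0 kcal/mol of each other are too close to call; otherwise the more negative one is named as the lower.

At M06-2X/def2-TZVP the reaction energy of the methyl member is -27.3 kcal/mol and that of the methoxy member -28.6 kcal/mol, so that the methoxy member lies 1.3 kcal/mol lower.

At ωB97M-V/def2-TZVP the methyl member shows a reaction energy of -30.7 kcal/mol, the methoxy member one of -32.2 kcal/mol, so that the methoxy member lies 1.5 kcal/mol lower.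

The methoxy member's reaction energy less the methyl member's equals the energy of an exchange on paper, in which the methoxy member's reaction runs forwards and the methyl member's backwards.

Putting ωB97M-V/def2-TZVP in place of M06-2X/def2-TZVP shifts the methyl member's reaction energy by -3.4 kcal/mol and the methoxy member's by -3.6 kcal/mol; the difference reads -1.3 kcal/mol at M06-2X/def2-TZVP and -1.5 kcal/mol at ωB97M-V/def2-TZVP and so changes by 0.2 kcal/mol.

From 758 reactions of this class 837 pairs were formed and counted: the median sizes are 3.3 kcal/mol for the shift of a reaction energy and 0.2 kcal/mol for the change of a difference; in eight pairs out of ten the change stays at 0.4 kcal/mol or less; a lower member can be named at M06-2X/def2-TZVP in 538 pairs: at ωB97M-V/def2-TZVP the same member is lower in 514, the other in none, and the call is too close in 24; this pair was itself counted for the class.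

In the case of one more pair from this class, no correction is applied: the difference at M06-2X/def2-TZVP is taken over at ωB97M-V/def2-TZVP, and eight times out of ten that misses by 0.4 kcal/mol or less; the ranking is kept in 514 of 538 ranked pairs; a difference changes by 0.2 kcal/mol in the median, a reaction energy on its own shifts by 3.3 kcal/mol: at least twice as much; agreement between the two settings is counted; the accuracy of either level is a separate matter.

Carried over unchanged, this pair's difference would be off by 0.2 kcal/mol, within the 0.4 kcal/mol allowed; at M06-2X/def2-TZVP as at ωB97M-V/def2-TZVP, the lower reaction energy belongs to the methoxy member.

How often such an estimate holds was counted on some computed cases of the class; for further cases it may hold less often.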